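How far can the median of a class stand in for one of its members? The question is put here to a single insertion, and it begins with the structures.

What are the two partners? One is `[H]/N=C\[N+:8](C)=[C-:6]\[H]`, drawn with a negative formal charge on C6 and a positive one on its neighbour N8, the two joined by a double bond. C6 carries a single hydrogen. The other partner is ethane, `C[CH3:3]`, in which C3 holds H3.

What has to happen to reach `[H]/N=C\[N:8](C)[CH2:6][CH2:3]C`? In the product C6 is bonded to both the former H3 and C3, while C3 and H3 are no longer joined. So C6-H3 forms, C6-C3 forms, and C3-H3 breaks. The formal charges on C6 and N8 are gone in the product, and C6-N8 drops to a single bond. C6, H3 and C3 are the three atoms that make a ring at the saddle point; N8 lies outside that ring.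

How high is the saddle point over which this passes? A convention comes in front of the energies: what follows is electronic energy at ωB97M-V/def2-TZVP on geometries from B3LYP-D3(BJ)/def2-SVP in the gas phase wherever nothing else is named, with each barrier counted from the complex of the two partners. For this reaction the calculation finds a barrier of 25.4 kcal/mol in electronic energy above the complex of the two partners at ωB97M-V/def2-TZVP//B3LYP-D3(BJ)/def2-SVP in the gas phase. Across the whole path it gives a reaction energy of -58.1 kcal/mol in electronic energy between the minima at the two ends of the path at ωB97M-V/def2-TZVP//B3LYP-D3(BJ)/def2-SVP in the gas phase. As to where the saddle point lies on the path, this is a late transition state.

What could be said of that barrier from related reactions alone? That depends on what the class is and on how it was counted.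

What makes these reactions one class: C6-H3 and C6-C3 form, C3-H3 breaks, and C6-N8 changes its bond order; two reactant molecules; the RGD1 data set, computed anew at B3LYP-D3(BJ)/def2-SVP. Nothing else is shared by rule. The numbers of the class are counted over 36 of the reactions of this class from the RGD1 data set that we have computed anew, each with a path of our own that joins its two ends.

Where do the barriers of the class lie? The anchor is a median barrier of the class of 29.7 kcal/mol in electronic energy above the complex of the two partners. Toward the bottom of the spread stands a 10th-percentile barrier of the class of 23.3 kcal/mol. On the side of the reaction energies the card has a median reaction energy of the class of -51.1 kcal/mol in electronic energy.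

What does the card say for the case in hand, and how far does it land from the computed value? Here the class card's estimate of 29.8 kcal/mol for the barrier in electronic energy above the complex of the two partners at ωB97M-V/def2-TZVP//B3LYP-D3(BJ)/def2-SVP in the gas phase, made without this reaction, came out 4.4 kcal/mol too high. How well does such an estimate do across the counted reactions? The count yields a mean absolute error of 5.3 kcal/mol for the card's own estimate of the barrier in electronic energy (the median of the other members), each member left out in turn.

Do the lengths at the saddle point carry over as well? The card holds a median C6-H3 length of 1.22 Å at the transition states of the class and a median C3-H3 length of 1.45 Å. For the bond to hydrogen at C6, the class card's estimate of 1.22 Å for C6-H3 at the transition state, made without this reaction, came out 0.01 Å too long. For the carbon-carbon contact, the class card's estimate of 2.30 Å for C6-C3 at the transition state, made without this reaction, came out 0.01 Å too long. For the bond from C3 to hydrogen, the class card's estimate of 1.45 Å for C3-H3 at the transition state, made without this reaction, came out 0.04 Å too long. The optimised saddle point of this reaction itself has C6-H3 at 1.21 Å and C6-C3 at 2.29 Å and C3-H3 at 1.41 Å at the transition state.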